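`N#Cc1cccc([C@H:2]2[CH:1]=[CH:8][CH2:9][S@@:4](=O)[O:3]2)c1>>N#Cc1cccc(/[CH:2]=[CH:1]\[CH:8]=[CH2:9])c1.O=[S:4]=[O:3]`

`O=[N+]([O-])c1cccc([C@H:2]2[CH:1]=[CH:8][CH2:9][S@@:4](=O)[O:3]2)c1>>O=[N+]([O-])c1cccc(/[CH:2]=[CH:1]\[CH:8]=[CH2:9])c1.O=[S:4]=[O:3]`

The two reactions shown share their class: either one, taken from left to right as drawn, is a retro-hetero-Diels-Alder loss of sulfur dioxide from a sultine to a diene.

The single change between the two structures is one group on the aryl ring: the 3-cyanophenyl member carries a cyano group where the 3-nitrophenyl member carries a nitro group. On the left-hand side of each reaction stands one molecule, a six-membered ring made up of C2, C1, C8, C9, S4 and O3, with the aryl ring on C2, a double bond between C1 and C8, a methylene group at C9 and an exocyclic oxygen on S4. On the right-hand side stand two molecules: an open-chain diene running from C2 to C9, with the aryl ring on C2, and sulfur dioxide, made up of S4, O3 and the oxygen that was exocyclic. Two bonds of the ring are gone, C9-S4 and C2-O3. C9-C8 and C1-C2 rise to double bonds, C8-C1 drops to a single bond, and O3-S4 rises to a double bond. The changed group stands, on both sides, on the ring carbon meta to the carbon that bears C2. It sits neither on an atom whose bonds change nor next to one: three aryl carbons separate it from C2.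

The four numbers rest on the structures optimised in the gas phase; a difference of 1.0 kcal/mol or less is too close to call; above that, the lower reaction energy is the more negative or less positive one; the reaction energies compared are electronic ones, from the single level B3LYP-D3(BJ)/def2-SVP; a reaction energy is, for both members, the difference between the separate, relaxed molecules of the two sides, left-hand side subtracted from right-hand side.

The 3-cyanophenyl member's reaction energy in the gas phase amounts to 10.4 kcal/mol, the 3-nitrophenyl member's to 12.2 kcal/mol: the 3-cyanophenyl member is lower in reaction energy by 1.8 kcal/mol.

In a conductor-like polarizable continuum model of acetonitrile the reaction energy of the 3-cyanophenyl member is 10.8 kcal/mol and that of the 3-nitrophenyl member 13.6 kcal/mol: a difference of 2.8 kcal/mol, and the 3-cyanophenyl member lies lower.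

The 3-nitrophenyl member's reaction energy less the 3-cyanophenyl member's equals the energy of an exchange on paper, in which the 3-nitrophenyl member's reaction runs forwards and the 3-cyanophenyl member's backwards.

Between the gas phase and the conductor-like model of acetonitrile the shifts in reaction energy are +0.4 kcal/mol for the 3-cyanophenyl member, +1.4 kcal/mol for the 3-nitrophenyl member; that takes the difference from +1.8 kcal/mol to +2.8 kcal/mol: a change of 1.0 kcal/mol.

In this class, where 240 pairs of 221 reactions are counted, signs aside, the median is 0.6 kcal/mol for a reaction energy's shift and 0.3 kcal/mol for a difference's change, and 0.7 kcal/mol bounds the change in eight pairs out of ten; a lower member can be named in the gas phase in 132 pairs: in the conductor-like model of acetonitrile the same member is lower in 120, the other in none, and the call is too close in 12; this pair was itself counted.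

For one more pair from the class, the difference in the gas phase serves as the estimate in the conductor-like model of acetonitrile, to within 0.7 kcal/mol eight times out of ten; the ranking is kept in 120 of 132 ranked pairs; for a single reaction energy the median shift is 0.6 kcal/mol, two times the difference's 0.3 kcal/mol or more; what is measured is the change of medium, not the error of the continuum model.

Carried over unchanged, this pair's difference would be off by 1.0 kcal/mol, outside the 0.7 kcal/mol allowed; in the gas phase as in the conductor-like model of acetonitrile, the lower reaction energy belongs to the 3-cyanophenyl member.

How often such an estimate holds was counted on some computed cases of the class; for further cases it may hold less often.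

Oxidised sulfur needs a larger basis than def2-SVP. For steps of this kind the more reliable ωB97M-V/def2-TZVP puts the gas-phase reaction energy about 6 kcal/mol lower than B3LYP-D3(BJ)/def2-SVP does.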